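Start with what the forecaster could see, and what it could not. It had the two structures, the bonds that change, the level and the medium, and it had no number of the calculation at all. Partner A is `[CH2:7]=[CH:3]C`, which bears C3, H3, H7 and C7, and partner B is `[CH2:8]=[N:1]C(N)(O)O`, which bears N1 and C8.

What can you read off the drawings? Partner A hands over two hydrogens from adjacent carbons, H3 from C3 and H7 from C7. H3 goes to N1 of partner B, and H7 goes to C8. So C3-H3 breaks and C7-H7 breaks, while N1-H3 forms and C8-H7 forms. The drawn carbon-carbon double bond of partner A ends as a triple bond, and the drawn carbon-nitrogen double bond of partner B ends as a single bond. The reacting atoms C3, H3, N1, C8, H7 and C7 make a ring of six atoms at the transition state.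

What would somebody with only this in hand say about the energy? The forecaster reasoned that the direction written would be strongly uphill. It reasoned that making the triple bond would cost more than saturating the carbon-nitrogen double bond would recover. The forecaster expected the barrier to inherit that cost, with the price of bending C3 and C7 toward linearity on top. The forecaster concluded that a step so uphill should have a late transition state. The two hydrogens should be largely detached from C3 and C7 there and already close to their new partners. The forecaster thought that N1 should be the better acceptor, so N1-H3 should be shorter than C8-H7 at the saddle. It guessed a number for the barrier and a length for each of these two bonds.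

Now for the calculation. Energies are given in electronic energy at ωB97M-V/def2-TZVP//B3LYP-D3(BJ)/def2-SVP in the gas phase, unless something else is named, and a barrier is counted from the complex of the two partners. The path has a single stage, and its saddle point carries a single imaginary frequency of 1502i cm-1. How far apart do the two ends of the path lie? Here the calculation has a reaction energy of 11.6 kcal/mol in electronic energy between the minima at the two ends of the path at ωB97M-V/def2-TZVP//B3LYP-D3(BJ)/def2-SVP in the gas phase. And how high is the pass? The climb comes out as a barrier in electronic energy above the complex of the two partners at ωB97M-V/def2-TZVP//B3LYP-D3(BJ)/def2-SVP in the gas phase that comes to 60.7 kcal/mol. The blind forecast of 60.0 kcal/mol for the barrier in electronic energy above the complex of the two partners at ωB97M-V/def2-TZVP//B3LYP-D3(BJ)/def2-SVP in the gas phase lies 0.7 kcal/mol under the calculated value and counts as a hit.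

What does the saddle cost each partner? The electronic distortion energy of partner B at B3LYP-D3(BJ)/def2-SVP in the gas phase, 16.9 kcal/mol, is smaller than that of partner A, 65.3 kcal/mol. Set against these stands an electronic interaction energy of -32.5 kcal/mol between the two distorted partners at the transition state at B3LYP-D3(BJ)/def2-SVP in the gas phase. Turn to the frontier orbitals of the two partners. The gap from the HOMO of partner B to the LUMO of partner A at B3LYP-D3(BJ)/def2-SVP, 7.3 eV, is larger than the gap from the HOMO of partner A to the LUMO of partner B at B3LYP-D3(BJ)/def2-SVP, 6.3 eV. The bond orders are of Wiberg's kind, in the IAO basis and the charges are IAO charges, at B3LYP-D3(BJ)/def2-SVP. Which way does charge move at the saddle? Partner A has given up 0.16 e of charge at the transition state, and partner B has taken up 0.16 e of charge at the transition state.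

Now the geometry, and take the bond to carbon. The optimised path has C8-H7 measuring 1.11 Å at the product end of the path and C8-H7 measuring 1.39 Å at the transition state. The forecast of 1.40 Å for C8-H7 is 0.01 Å longer than the calculated value and counts as a hit. What about the bond to nitrogen? Its computed values are N1-H3 measuring 1.02 Å at the product end of the path and N1-H3 measuring 1.18 Å at the transition state. The forecast of 1.30 Å for N1-H3 is 0.12 Å longer than the calculated value.

And the two bonds that break? Partner A has C7-H7 measuring 1.09 Å at the reactant end of the path and C7-H7 measuring 1.34 Å at the transition state. On its other carbon you find C3-H3 measuring 1.10 Å at the reactant end of the path and C3-H3 measuring 1.48 Å at the transition state.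

Bond orders come next. At the saddle, the bond order of N1-H3 at the transition state, 0.59, is larger than that of C8-H7, 0.46, and the bond order of C7-H7 at the transition state, 0.49, is larger than that of C3-H3, 0.32. For the forming pair, C8-H7 stands at 48% of its change in bond order at the transition state, and N1-H3 stands at 65% of its change in bond order. For the breaking pair, C7-H7 stands at 49% of its change in bond order, and C3-H3 stands at 67% of its change in bond order. What does the transition state look like, then? The four forming and breaking bonds have made 57% of their change in bond order on average. The blind forecast that the transition state would be late does not hold: the transition state is central.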